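A: Start with the drawn structures: `c1(c(ccc(c1)-n1cc([nH:4]c1=[S:9])-c1cc(c(c(OC)c1)OC)OC)OC)Cl.[OH2:5]>>COc1c(cc(-c2[n:4]c([SH:9])n(-c3ccc(c(c3)Cl)OC)c2)cc1OC)OC.[OH2:5]`

B: What can be read off them?

A: In the reactant, N4 carries H4, and S9 is double-bonded to the ring carbon beside N4. N4 stands between that carbon and the carbon bearing a trimethoxyphenyl group. The other ring nitrogen bears an aryl ring with methoxy and chloro groups. The water is O5 with H5, among its hydrogens. On the right, S9 carries the former H5, N4 carries no hydrogen, and O5 carries the former H4.

B: So what is this step?

A: The drawing shows a proton shift from a nitrogen to the sulfur of the thiocarbonyl group beside it, with water carrying the proton.

B: What would someone reason from the drawing alone?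

A: The forecaster was shown the structures, the changing bonds, the method and the questions, and no number. The forecaster pictured one water molecule bridging N4 and S9, with the two proton motions coupled.

B: How would the aryl groups count?

A: The forecaster judged them to be remote, so it expected them to tune the acidity of N4 and the basicity of S9 only slightly. It expected a barrier close to that of the parent ring.

B: And what would the barrier be made of?

A: The forecaster reasoned that soft and polarisable sulfur should be a fair proton acceptor. It argued that breaking two strong bonds to hydrogen in the gas phase should set the electronic cost. It expected lost zero-point energy in the stretching modes to trim that cost, and it thought the tightening of the bound partners would change the free energy only modestly.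

B: What of the transition state?

A: The forecaster expected H5-O5 to be stretched past its normal value as H5 left O5. It expected S9-H5 to stay longer than its final value.

B: Now the calculation.

A: The source of both energies and geometries is the neural network potential OrbMol v2. The potential mimics ωB97M-V/def2-TZVPD. A small network trained on related steps at the potential's target DFT level corrected the electronic energies. The measure is gas-phase free energy (low modes treated after Grimme, 1 atm and 298 K), from the complex of the two partners.

B: How high is the climb?

A: For this step the computation returns an activation barrier of 16.4 kcal/mol. On the height of the climb, the blind guess of 21.0 kcal/mol for the barrier lies 4.6 kcal/mol over the calculated value. The start is one located arrangement of the partners, in one conformer, which need not be the lowest.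

B: And the balance of the step?

A: Here the calculation shows an energy change of 7.0 kcal/mol from one end of the path to the other, where the products stay together as one complex.

B: Take H4 next.

A: At N4 the optimised structures pair N4-H4 at 1.02 Å at the path's start with N4-H4 measuring 1.37 Å at the saddle. Next comes H4-O5 at 1.13 Å in the transition state, and then H4-O5 at 0.98 Å at the product end of the path.

B: What do the bond orders say?

A: Bond orders are Wiberg values, from GFN2-xTB. Around H4 they give N4-H4 with a bond order of 0.32 at the saddle point and H4-O5 with a bond order of 0.55. Around H5 they give S9-H5 with a bond order of 0.42 and H5-O5 with a bond order of 0.47.

B: Now the bond to sulfur.

A: The computed structures set S9-H5 at 1.35 Å at the path's product end beside S9-H5 of length 1.64 Å at the saddle. The guess of 1.55 Å for S9-H5 is 0.09 Å shorter than the calculated value.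

B: And the bond to oxygen that H5 gives up?

A: Here the geometries show H5-O5 of length 0.98 Å at the path's start and H5-O5 at 1.23 Å at the transition state. The forecast of 1.27 Å for H5-O5 is 0.04 Å longer than the calculated value. The thermal terms stem from the potential without the correction.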